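`C[N+:2](=[CH2:8])[CH2-:9].CS[C:6]#[C:4]C`

The question is what an acetyl group on C8, in place of a hydrogen, does to the barrier and the transition state of a ring closure between an alkyne and a unit of three atoms, C8, N2 and C9.

Both reactions use the same alkyne, `C[C:4]#[C:6]SC`, in which C4 carries a methyl group and C6 carries a sulfur with a methyl group. In both, N2 bears a methyl group and a formal positive charge and is double-bonded to C8, while C9 is a methylene end with a formal negative charge. The hydrogen member is drawn as `C[N+:2](=[CH2:8])[CH2-:9].CS[C:6]#[C:4]C>>CS[C:6]1=[C:4](C)[CH2:8][N:2](C)[CH2:9]1`, and the acetyl member as `C/[N+:2]([CH2-:9])=[CH:8]\[C:5](C)=O.CS[C:6]#[C:4]C>>CS[C:6]1=[C:4](C)[C@@H:8]([C:5](C)=O)[N:2](C)[CH2:9]1`. In each reaction C8-C4 and C9-C6 form, the triple bond C4-C6 becomes a double bond, the double bond N2-C8 becomes a single bond, and a five-membered ring closes through C8, C4, C6, C9 and N2.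

The one change sits on C8, an atom that gains a bond: the hydrogen member has two hydrogens there, and the acetyl member has one hydrogen and an acetyl group, attached through its carbonyl carbon C5. How high is the barrier in each member? How far have the new bonds come at each transition state, what charge sits on C8 and C9 there, and where does each step end?

The setting, unless another is named: electronic energy, ωB97M-V/def2-TZVP//B3LYP-D3(BJ)/def2-SVP, the gas phase, with a barrier measured from the separated molecules. In the calculation, going from the hydrogen member to the acetyl member raises the barrier in electronic energy above the separated molecules at ωB97M-V/def2-TZVP//B3LYP-D3(BJ)/def2-SVP in the gas phase by 5.0 kcal/mol, from -1.5 kcal/mol to 3.5 kcal/mol. For comparison, the barrier in electronic energy above the separated molecules at B3LYP-D3(BJ)/def2-SVP in the gas phase for the acetyl member, 0.4 kcal/mol, is higher than that for the hydrogen member, -4.2 kcal/mol.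

Now to the two transition states. The charges are IAO charges and the bond orders are of Wiberg's kind, in the IAO basis, at B3LYP-D3(BJ)/def2-SVP. The transition state is early in both members. The group stands on C8. The bond to ask about next is C8-C4, and beside it C9-C6. How far have these two bonds come? The mean share of their change in bond order that the two forming bonds have made at the transition state of the hydrogen member, 16%, is smaller than that at the transition state of the acetyl member, 24%. Within the hydrogen member, C8-C4 and C9-C6 are about equally far along at the transition state of the hydrogen member. The two members are about the same in the charge on C4, the charge on C6 and the synchronicity, all at the transition state.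

Each step ends at its five-membered ring, and here the reaction energy in electronic energy between the separate, relaxed molecules of the two sides at ωB97M-V/def2-TZVP//B3LYP-D3(BJ)/def2-SVP in the gas phase for the hydrogen member, -87.1 kcal/mol, is lower than that for the acetyl member, -75.4 kcal/mol.

What charges sit on the two carbon ends of the unit? On C8, the atom that carries the change, the charge on C8 at the transition state of the acetyl member, -0.18 e, is more positive than that at the transition state of the hydrogen member, -0.31 e. On C9, the methylene end in both reactions, the charge on C9 at the transition state of the hydrogen member, -0.31 e, is more negative than that at the transition state of the acetyl member, -0.20 e.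

Which of these charges goes with the barrier in this pair?

In this pair the lower barrier in electronic energy above the separated molecules at ωB97M-V/def2-TZVP//B3LYP-D3(BJ)/def2-SVP in the gas phase goes with the more negative charge on C9 at the transition state.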